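Start with me at the reactant end of the path, before any bond has started to change. You have two molecules in hand, and this is the whole step as drawn: `c1ccc([N-:5][N+:6]#[CH:2])cc1.COC(=O)[C:4]#[N:3]>>COC(=O)[c:4]1[n:5](-c2ccccc2)[n:6][cH:2][n:3]1`. The step drawn here, read from left to right, is a 1,3-dipolar cycloaddition of a nitrile imine to a nitrile.

What is on the left? One partner is the nitrile imine, `[CH:2]#[N+:6][N-:5]c1ccccc1`. Read it as a chain of three heavy atoms: C2, N6, N5. C2 carries one hydrogen and is joined to N6 by a triple bond. N6 bears the formal positive charge. N5 bears the formal negative charge, and a phenyl group sits on it. The other partner is the nitrile, `COC(=O)[C:4]#[N:3]`, which is also a methyl ester. C4 is bonded to the carbonyl carbon of the ester group and joined to N3 by a triple bond. N3 carries no other group.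

And on the right? The product, `COC(=O)[c:4]1[n:3][cH:2][n:6][n:5]1-c1ccccc1`, holds a five-membered ring with three nitrogen atoms and two carbon atoms. Walk round it and you meet C4, N5, N6, C2, N3, and then C4 again. Which links in that walk are new? You can settle that by comparing the two sides. C2-N6 and N3-C4 are present on the left, each drawn as a triple bond. Two bonds form: C2-N3 joins the carbon that bears the hydrogen to the nitrogen of the nitrile, and N5-C4 joins the nitrogen that bears the phenyl group to the carbon that bears the ester group. No bond breaks. The same atoms stay linked in C2-N6 and N3-C4, and in the product both are drawn as ring bonds. The link between the two nitrogen atoms of the imine stays in place as well.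

What do the reacting atoms carry through the step? C2 keeps its hydrogen, N5 keeps its phenyl group, and C4 keeps its ester group. N3 and N6 carry no group in the product. The ester group and the phenyl group now stand on neighbouring ring atoms, C4 and N5, and the formal charges on N5 and N6 are gone as drawn.

Counted from the complex of the two partners, the energies are electronic, at B3LYP-D3(BJ)/def2-SVP in the gas phase; how far a bond has come is measured by the share made of its change in Wiberg bond order from end to end of the path. 9.4 kcal/mol up to the saddle point, -73.6 kcal/mol from end to end of the path. The saddle point has C2-N3 at 2.09 Å (bond order 0.30) and N5-C4 at 2.34 Å (bond order 0.18). The 47 steps of its class, computed alike, have a median of 17% for how far the two forming bonds have come at the saddle point, and eight of ten lie between 15% and 18%; here it is 18% on the mean: this step lies at the upper edge of that span, within a point of its end. Up to a reaction energy of -78.0 kcal/mol, their median, these steps make up the more downhill half, with saddle points at a median of 17%; the other half at 17%: within a point of each other: in this class the two halves do not part; this step is of the less downhill half. Beside two other classes computed alike, from the most downhill on, each with its median reaction energy and the median of how far the bonds have come at its saddle points: this step's own class, 47 steps: -78.0 kcal/mol, 17%; 62 steps of the kind a 1,3-dipolar cycloaddition of a nitrone to an imine: -12.4 kcal/mol, 44%; 307 steps of the kind a loss of carbon monoxide from a furan-2,3-dione to an alpha-oxoketene: +19.0 kcal/mol, 68%. On a next step of this step's class allow for 2 points to either side of the class's median: eight of ten or more of its steps lie within that.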